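`CC(=O)c1ccc([C@H:7]2[CH2:9][C:6](=O)[O:5]2)cc1>>CC(=O)c1ccc([CH:7]=[CH2:9])cc1.O=[C:6]=[O:5]`

`O=[C:6]1[CH2:9][C@H:7](c2ccc(Br)cc2)[O:5]1>>O=[C:6]=[O:5].Brc1ccc([CH:7]=[CH2:9])cc1`

Each of the two reactions drawn here, read from left to right, is a loss of carbon dioxide from a beta-lactone ([2+2] cycloreversion to an alkene).

One group separates the two structures: the aryl ring on C7 carries an acetyl group in the 4-acetylphenyl member and a bromine atom in the 4-bromophenyl member. Everything else in the two reactants is drawn alike. Each reactant holds a four-membered lactone ring of C7, C9, C6 and O5, with an ester link between C6 and O5. C6 bears the carbonyl oxygen outside the ring, C9 is a methylene carbon, and C7 bears one hydrogen and the aryl ring. In both reactions two ring bonds break: C9-C6 and C7-O5. The other two ring bonds remain: C9-C7 rises to a double bond, and O5-C6 rises to a double bond. The aryl ring stands directly on C7, an atom of one breaking bond. The acetyl group or bromine atom that varies stands further off, on the ring carbon opposite the one attached to C7. The products are carbon dioxide, made of C6, O5 and the carbonyl oxygen, and an alkene of C7 and C9 that keeps the substituted aryl ring on C7.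

Both kinds of energy rest on the geometries computed at B3LYP-D3(BJ)/def2-SVP, and the harmonic frequencies are computed there too; which barrier is the lower is said only for gaps over 1.0 kcal/mol; the two barriers have the same kind of zero: the reactant at its lowest located minimum; every barrier below is computed at B3LYP-D3(BJ)/def2-SVP in the gas phase; 298.15 K and 1 atm, ideal gas, are the conditions of the free energies.

The 4-acetylphenyl member comes to a barrier of 33.3 kcal/mol in electronic energy, the 4-bromophenyl member to one of 32.0 kcal/mol, a gap of 1.3 kcal/mol with the 4-bromophenyl member as the lower.

In free energy, the 4-acetylphenyl member has a barrier of 30.3 kcal/mol and the 4-bromophenyl member one of 29.1 kcal/mol; between the two lies a gap of 1.2 kcal/mol, the 4-bromophenyl member being the lower.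

Going from electronic energy to free energy, the barrier of the 4-acetylphenyl member moves by -3.0 kcal/mol, that of the 4-bromophenyl member by -2.9 kcal/mol; with its sign, as the 4-bromophenyl member's barrier less the 4-acetylphenyl member's, the gap reads -1.3 kcal/mol and then -1.2 kcal/mol: a move of 0.1 kcal/mol.

Across 196 counted pairs of 106 reactions in this class, a gap moves by 0.3 kcal/mol in the median where a barrier moves by 3.1 kcal/mol (sizes alone), and by 0.7 kcal/mol or less in eight pairs of ten; 151 of the pairs have a gap that is called in electronic energy: in free energy the order is kept in 142 of these, turned round in none and too close to call in 9; this pair is one of those counted.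

If a further pair of this class is in question, what the gap is in electronic energy serves as the estimate in free energy, and eight of ten stay within 0.7 kcal/mol of that; a single barrier is another matter: its median move, 3.1 kcal/mol, is at least twice the gap's, 0.3 kcal/mol; how true the harmonic treatment is lies outside these numbers.

With 0.1 kcal/mol, the move of this pair's gap lies within the allowance of 0.7 kcal/mol; and the order stands: the lower barrier is the 4-bromophenyl member's in electronic energy and in free energy.

How often such an estimate holds was counted on some computed cases of the class; for further cases it may hold less often.

Outside that comparison, on the same geometries, the more reliable ωB97M-V/def2-TZVP gives electronic barriers of 40.3 kcal/mol for the 4-acetylphenyl member and 39.2 kcal/mol for the 4-bromophenyl member.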